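What has to be known about a step like this one, and what can be said before any number is at hand? The forecaster thought of a ring closure at first sight of `C/[CH:4]=[C:2](O)\[N:5]=[C:1](\N)O`. The chain runs from C4 through C2 and N5 to C1, and in `C[CH:4]1[C:1](N)(O)[N:5]=[C:2]1O` its two ends are joined, so a ring of four atoms closes. C1-C4 forms; on the drawing C2-C4 drops to a single bond, C2-N5 rises to a double bond, and C1-N5 drops to a single bond. C1 carries the amino group and a hydroxyl group, C2 the other hydroxyl group, C4 the methyl group.

The forecaster reasoned that closing an open conjugated chain to a small ring should cost energy. It reasoned that the product would give up its delocalisation, and that C1 would become a saturated carbon. The forecaster argued that the two ends would have to rotate while still apart, and that this twisting should add to the cost. The forecaster judged that the hydroxyl and amino groups would stabilise the open chain above all. From this it expected a barrier of the kind that goes with making a four-membered ring from an open chain. The forecaster assumed that a costly step should have a transition state like its product, and it expected the new bond to be already short there. It guessed a late transition state.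

How high is the climb? A convention comes in here: unless something else is named, an energy here is an electronic energy at ωB97M-V/def2-TZVP on geometries from B3LYP-D3(BJ)/def2-SVP in the gas phase, and a barrier is counted from the minimum at the reactant end of the path. On the optimised path stands a 45.0 kcal/mol barrier in electronic energy above the minimum at the reactant end of the path at ωB97M-V/def2-TZVP//B3LYP-D3(BJ)/def2-SVP in the gas phase. The blind forecast of 45.0 kcal/mol for the barrier in electronic energy above the minimum at the reactant end of the path at ωB97M-V/def2-TZVP//B3LYP-D3(BJ)/def2-SVP in the gas phase is exactly the calculated value and counts as a hit. The other end of the path is reached with an 11.5 kcal/mol reaction energy in electronic energy between the minima at the two ends of the path at ωB97M-V/def2-TZVP//B3LYP-D3(BJ)/def2-SVP in the gas phase.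

Is the stationary point a proper saddle, and is there anything between the ends? The frequency analysis shows a single imaginary frequency of 500i cm-1, and the path has a single stage.

How close have the two ends come? The saddle point has C1-C4 at 2.18 Å at the transition state. On that distance, the forecast of 2.15 Å for C1-C4 is 0.03 Å shorter than the calculated value and counts as a hit. For scale, the closed ring has C1-C4 at 1.58 Å at the product end of the path.

A length alone says nothing on how much bond there is, and that calls for a definition: by bond order is meant the Wiberg bond order in the IAO basis, by charge the IAO charge, at B3LYP-D3(BJ)/def2-SVP. The computed structure shows C1-C4 with a bond order of 0.41 at the transition state and C2-C4 with a bond order of 1.18. The two bonds at nitrogen appear as C2-N5 with a bond order of 1.50 and C1-N5 with a bond order of 1.12. Counted along its own course, C1-C4 has made 43% of its change in bond order. Where on the path does the saddle point lie, then? As to its position, the blind forecast that the transition state would be late does not hold: the saddle point is central.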